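`CC[C:4](=[O:8])/[C:5](COC)=[C:1](/C)[O:6][SiH3:2]>>CC/[C:4]([O:8][SiH3:2])=[C:5](\COC)[C:1](C)=[O:6]`

`CC[C:4](=[O:8])/[C:5](c1cccnc1)=[C:1](/C)[O:6][SiH3:2]>>CC/[C:4]([O:8][SiH3:2])=[C:5](\c1cccnc1)[C:1](C)=[O:6]`

Each of the two reactions drawn here, read from left to right, is a 1,5-shift of a silyl group between the two oxygens of a silyl enol ether of a 1,3-dicarbonyl compound.

The methoxymethyl member and the 3-pyridyl member differ at one position: the group on C5. In the methoxymethyl member that group is a methylene carbon carrying a methoxy oxygen; in the 3-pyridyl member it is a six-membered ring holding one nitrogen, bonded to C5 through a ring carbon. The rest of the two reactants is drawn alike. Each is an ethyl ketone, with C4 bearing the ethyl group and doubly bonded to O8. C4 is joined to C5, and C5 is doubly bonded to C1, which bears a methyl group and O6; O6 carries the silyl group, bonded through Si2. The chain of reacting atoms runs O8, C4, C5, C1, O6. In both members O8-Si2 forms and O6-Si2 breaks. C1-O6 rises to a double bond and O8-C4 drops to a single bond; C4-C5 rises to a double bond and C5-C1 drops to a single bond. The changed group stands on C5, the middle atom of that chain, which is bonded to neither oxygen nor silicon and has both of its chain bonds among those that change. Each product is a ketone at C1 and a silyl enol ether at C4: O8 carries the silyl group, and C4 is doubly bonded to C5, which still bears the methoxymethyl group or the 3-pyridyl group.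

The zero of both barriers is the reactant at its lowest located minimum; every barrier below is an electronic energy at B3LYP-D3(BJ)/def2-SVP; a gap is called only where it is larger than 1.0 kcal/mol; both media are asked on one set of geometries, optimised in the gas phase.

For the methoxymethyl member the barrier in the gas phase is 3.2 kcal/mol, for the 3-pyridyl member it is 4.8 kcal/mol; the gap is 1.6 kcal/mol, and the lower barrier is the methoxymethyl member's.

The methoxymethyl member comes to a barrier of 2.5 kcal/mol in a conductor-like polarizable continuum model of toluene, the 3-pyridyl member to one of 4.1 kcal/mol: the two lie 1.6 kcal/mol apart, and the methoxymethyl member has the lower barrier.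

The barriers move by -0.7 kcal/mol for the methoxymethyl member and by -0.7 kcal/mol for the 3-pyridyl member between the gas phase and the conductor-like model of toluene; the gap, the 3-pyridyl member's barrier less the methoxymethyl member's, stays at +1.6 kcal/mol: no move, to the tenth.

Among 42 counted pairs that 51 reactions of the class form, the same change of medium moves a barrier by 0.5 kcal/mol in the median and a pair's gap by 0.1 kcal/mol, sizes without sign; eight of ten gaps move by 0.4 kcal/mol or less; of the 16 pairs whose gap is called in the gas phase, the order is kept in the conductor-like model of toluene by 14, turned round by none and too close to call for 2; the count holds this pair too.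

As for a further pair of this class, carry the gap over from the gas phase to the conductor-like model of toluene unchanged and allow 0.4 kcal/mol, which covers eight cases of ten; a barrier by itself moves by 0.5 kcal/mol in the median, at least twice as far as a gap (0.1 kcal/mol); how true the continuum model is lies outside these numbers.

This pair's gap moves by 0.0 kcal/mol, within the 0.4 kcal/mol that eight of ten keep; the order of the two holds, with the methoxymethyl member the lower in the gas phase as in the conductor-like model of toluene.

How often such an estimate holds was counted on some computed cases of the class; for further cases it may hold less often.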